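Student: I keep seeing different barriers quoted for one saddle point, so which number is the barrier?

Tutor: Good question, and it helps to begin with the molecules. Look at the bonds the drawing demands in `FC(F)(F)[N:7]=[C:10]=[N:5]C(F)(F)F.[O:8]=[CH:3][OH:4]>>FC(F)(F)[NH:7]/[C:10](=[N:5]/C(F)(F)F)[O:8][CH:3]=[O:4]`: N7-H4 and C10-O8 form, and O4-H4 breaks. As drawn, from left to right, this step is an addition of a carboxylic acid to a carbodiimide over a ring of six, giving the O-acylisourea. Read the rest off the structures. The acid hydrogen H4 travels from O4 to N7, and O8, the doubly bonded oxygen of the acid, attaches to C10, the carbon between the two nitrogens. In the same step C3-O4 rises to a double bond, O8-C3 drops to a single bond and N7-C10 drops to a single bond.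

A saddle point stands between the two ends of this path. How high is it? Counted in what kind of energy, and from which zero?

We need a convention to begin with. Here the level is ωB97M-V/def2-TZVP//B3LYP-D3(BJ)/def2-SVP in the gas phase, energies are told in electronic energy and a barrier is measured from the separated molecules, save where something else is named. On that convention the calculation gives a 7.9 kcal/mol barrier above the separated molecules, in electronic energy at ωB97M-V/def2-TZVP//B3LYP-D3(BJ)/def2-SVP in the gas phase.

Now walk through the kinds of energy, one at a time, keeping the separated molecules as the zero. Zero-point energy comes in with an 8.2 kcal/mol barrier above the separated molecules, in electronic energy with zero-point energy at ωB97M-V/def2-TZVP//B3LYP-D3(BJ)/def2-SVP in the gas phase. Enthalpy comes next, with a 7.4 kcal/mol barrier above the separated molecules, in enthalpy at ωB97M-V/def2-TZVP//B3LYP-D3(BJ)/def2-SVP in the gas phase. Free energy is the next kind, and here the calculation has a 21.1 kcal/mol barrier above the separated molecules, in free energy (harmonic, 1 atm) at ωB97M-V/def2-TZVP//B3LYP-D3(BJ)/def2-SVP in the gas phase. The same comparison can be made at the level of the geometry: at B3LYP-D3(BJ)/def2-SVP in the gas phase, free energy (harmonic, 1 atm) in place of electronic energy raises the barrier, counted from the separated molecules, by 13.2 kcal/mol. Changing the treatment of the low modes brings a 21.1 kcal/mol barrier above the separated molecules, in free energy (low modes after Grimme, 1 atm) at ωB97M-V/def2-TZVP//B3LYP-D3(BJ)/def2-SVP in the gas phase.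

One setting remains. The standard state of a free energy is the reference condition at which every species is taken to stand, and for dissolved species that condition is a fixed concentration. With the standard state changed, the harmonic treatment comes to a 19.2 kcal/mol barrier above the separated molecules, in free energy (harmonic, 1 M) at ωB97M-V/def2-TZVP//B3LYP-D3(BJ)/def2-SVP in the gas phase. The low-mode treatment at that standard state comes to a 19.2 kcal/mol barrier above the separated molecules, in free energy (low modes after Grimme, 1 M) at ωB97M-V/def2-TZVP//B3LYP-D3(BJ)/def2-SVP in the gas phase.

Now the zero itself. From the complex, the calculation has a 14.3 kcal/mol barrier above the complex of the two partners, in electronic energy at ωB97M-V/def2-TZVP//B3LYP-D3(BJ)/def2-SVP in the gas phase. Free energy, from that zero, comes to a 15.6 kcal/mol barrier above the complex of the two partners, in free energy (harmonic, 1 atm) at ωB97M-V/def2-TZVP//B3LYP-D3(BJ)/def2-SVP in the gas phase. How far apart do the two zeros lie? Counted from the complex of the two partners the barrier in electronic energy at B3LYP-D3(BJ)/def2-SVP in the gas phase is 9.5 kcal/mol higher than counted from the separated molecules. The depth of the complex is no sharp number here: in a double-zeta basis close partners borrow each other's basis functions, and that lowers both the complex and the transition state by a few kcal/mol against the separated molecules.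

Where does the step lead? The step has a reaction energy of -12.5 kcal/mol between the minima at the two ends of the path, in electronic energy at B3LYP-D3(BJ)/def2-SVP in the gas phase. The path shows a reaction energy of -13.5 kcal/mol between the minima at the two ends of the path, in electronic energy at ωB97M-V/def2-TZVP//B3LYP-D3(BJ)/def2-SVP in the gas phase.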